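The bonds to make and break are labelled in `O[C@:7]1([CH3:5])C[C@H:6]1[OH:9]>>O[C:7](C[CH:6]=[O:9])=[CH2:5].[H][H]`. A hydrogen-hydrogen bond forms, a carbon-carbon bond breaks, a carbon-hydrogen bond breaks, a hydrogen-oxygen bond breaks, a carbon-carbon single bond becomes a double bond and a carbon-oxygen single bond becomes a double bond: this step and the other members of its class, steps that start from one molecule, taken from two public data sets and computed anew, share this pattern of bonds. Membership goes by the changing bonds and by which of them share an atom, not by what else the molecule bears; the largest member has 8 non-hydrogen atoms.

H5-H9 forms between two hydrogens that start on different atoms: H5 sits on the methyl carbon C5 and H9 on the hydroxyl oxygen O9. The starting material is a cyclopropane diol, with a three-membered ring made of C7, C6 and one unlabelled methylene carbon. C7 carries a hydroxyl group and the methyl group; C6 carries the hydroxyl group of O9 and one hydrogen. C5-H5 breaks and O9-H9 breaks, and the two hydrogens leave as a hydrogen molecule. C7-C6 breaks, and the cyclopropane ring opens between its two oxygen-bearing carbons. At the saddle point the reacting atoms form a ring of six atoms. C5-C7 rises to a double bond and C6-O9 rises to a double bond. The organic product is an open chain of four carbons: C5 is a terminal methylene end, C7 is an enol carbon, C6 is an aldehyde carbon, and the unlabelled methylene carbon links C7 to C6.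

The geometries come from B3LYP-D3(BJ)/def2-SVP; the barriers, electronic energies in the gas phase, count from the minimum at the reactant end of the path. At B3LYP/def2-SVP this step's barrier is 57.5 kcal/mol, at B3LYP-D3(BJ)/def2-SVP 55.8 kcal/mol: a move by -1.7 kcal/mol. That move has a median of -1.5 kcal/mol in its class (42 steps computed alike) and runs from -1.9 kcal/mol to -1.1 kcal/mol in eight of ten: this step lies inside that span. In eight of ten or more of these steps the class's median, added to the barrier at B3LYP/def2-SVP, gave the barrier at B3LYP-D3(BJ)/def2-SVP to within 0.4 kcal/mol: on a next step of the class computed alike allow for that much. Left as it stands, this step's 57.5 kcal/mol at B3LYP/def2-SVP lies 1.7 kcal/mol from its barrier at B3LYP-D3(BJ)/def2-SVP; with the median added the sum reads 56.0 kcal/mol and misses by 0.2 kcal/mol: within the allowance. This step is one of the 42 steps counted. On the same geometries the more reliable ωB97M-V/def2-TZVP gives this step a barrier of 66.1 kcal/mol.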